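On the left of `CCO[c:3]1[cH:11][cH:13][c:7]([O:4][CH2:10]/[CH:1]=[CH:5]/C)[cH:6][cH:9]1>>CCO[C:3]1=[CH:11][C@H:13]([C@@H:5](C)[CH:1]=[CH2:10])[C:7](=[O:4])[CH:6]=[CH:9]1`, the ether oxygen O4 links the ring carbon C7 to the methylene carbon C10. C10 is bonded to C1, and C1 is double-bonded to C5, which bears a methyl group. C13, a ring neighbour of C7, carries a hydrogen, and the ethoxy group stands on C3, para to C7. On the right, C7 bears a carbonyl oxygen, and C13 carries the new side chain, with its methyl group on C5 and a terminal double bond between C1 and C10.

Reading across the arrow, C13-C5 forms and O4-C10 breaks. C7-O4 rises to a double bond, C10-C1 rises to a double bond, and C1-C5 drops to a single bond. As drawn, from left to right, this step is a Claisen-type [3,3]-sigmatropic rearrangement of an allyl vinyl or allyl aryl ether, sulfide or amine. The transition state is a chair: its six ring atoms lie roughly as in the chair form of cyclohexane.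

How high is the saddle point of this step? From which starting point is that height counted, and what becomes of the number when the same structures are taken to other levels? Energies are given in electronic energy at ωB97M-V/def2-TZVP//B3LYP-D3(BJ)/def2-SVP in the gas phase and a barrier is counted from the reactant at its lowest located minimum, unless something else is named. The calculation assigns this step a barrier of 39.9 kcal/mol above the reactant at its lowest located minimum, in electronic energy at ωB97M-V/def2-TZVP//B3LYP-D3(BJ)/def2-SVP in the gas phase.

The path also has a minimum of its own at the reactant end. Counted from that point, the saddle point carries a barrier of 38.3 kcal/mol above the minimum at the reactant end of the path, in electronic energy at ωB97M-V/def2-TZVP//B3LYP-D3(BJ)/def2-SVP in the gas phase.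

Next comes the level of theory. Keeping the structures of the saddle point and of the minima on both sides as B3LYP-D3(BJ)/def2-SVP gave them, the barrier in electronic energy above the reactant at its lowest located minimum in the gas phase is 33.4 kcal/mol at B3LYP-D3(BJ)/def2-SVP, 37.3 kcal/mol at B3LYP/6-31G(d), 37.2 kcal/mol at PBE0-D3(BJ)/def2-SVP and 39.9 kcal/mol at ωB97M-V/def2-TZVP. Each level can also be set against the one that supplied the geometries. In electronic energy in the gas phase, the change from B3LYP-D3(BJ)/def2-SVP to B3LYP/6-31G(d)//B3LYP-D3(BJ)/def2-SVP raises the barrier, counted from the reactant at its lowest located minimum, by 3.9 kcal/mol. In electronic energy in the gas phase, the change from B3LYP-D3(BJ)/def2-SVP to PBE0-D3(BJ)/def2-SVP//B3LYP-D3(BJ)/def2-SVP raises the barrier, counted from the reactant at its lowest located minimum, by 3.8 kcal/mol.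

Where does the step lead? The path has a 12.9 kcal/mol reaction energy between the minima at the two ends of the path, in electronic energy at B3LYP-D3(BJ)/def2-SVP in the gas phase. The step has a 9.8 kcal/mol reaction energy between the minima at the two ends of the path, in electronic energy at ωB97M-V/def2-TZVP//B3LYP-D3(BJ)/def2-SVP in the gas phase.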